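We put the reaction on the whiteboard as drawn: `C[N:2]([O:9][CH:6](C)C)[C:4](N)=O>>C[N+:2]([O-:9])([C:4](N)=O)[CH:6](C)C`. Which bond has come furthest at the transition state: the one that breaks between the alkoxy oxygen and the isopropyl methine carbon, or the new one from that carbon to the urea nitrogen?

On the left we have a urea whose methylated nitrogen bears an isopropoxy group, `C[N:2]([O:9][CH:6](C)C)[C:4](N)=O`; on the right the isopropyl group sits on that nitrogen, which is now a formal cation next to a formal oxide, `C[N+:2]([O-:9])([C:4](N)=O)[CH:6](C)C`. C6-N2 forms and C6-O9 breaks.

The Wiberg bond orders (IAO basis, at B3LYP-D3(BJ)/def2-SVP) of the bonds that change, each at the reactant end of the path, at the transition state and at the product end: C6-N2 0.01, 0.41, 0.85; C6-O9 0.91, 0.25, 0.08; N2-C4 1.08, 1.02, 0.75.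

C6 is the methine carbon of the isopropyl group, with two methyl groups on it, and we see that at the transition state C6-O9, which breaks, has gone through 80% of its change in bond order, the most among the bonds that form or break, and C6-N2, which forms, through 47%, the least.

The synchronicity at the transition state is 0.74: it is counted only over the bonds that form or break (C6-N2 and C6-O9), not over those that only change their order, and 1 would mean that all of them have gone through the same share of their change in bond order.

In the mode that belongs to the single imaginary frequency of 769i cm-1 at the transition state, C6-N2 has the largest share of the stretching of the two forming and breaking bonds: 60%.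

In e, and once more in the order reactant end of the path, transition state, product end, the labelled atoms bear these IAO charges, at B3LYP-D3(BJ)/def2-SVP: N2 -0.06, 0.02, 0.23; C6 0.12, 0.17, 0.00; O9 -0.32, -0.62, -0.67; C4 0.49, 0.48, 0.47.

O9 is the oxygen that stays bonded to N2 on both sides of the arrow and is drawn as the oxide in the product, and among the labelled atoms O9 has become more negative by 0.30 e on the way to the transition state, more than any other.

Of the whole shift in charge on the labelled atoms about half lies before the transition state.

For the passage of the isopropyl group from oxygen to nitrogen the calculation gives a barrier in electronic energy above the minimum at the reactant end of the path at ωB97M-V/def2-TZVP//B3LYP-D3(BJ)/def2-SVP in the gas phase that comes to 77.6 kcal/mol.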